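A: The bonds in `C[Si](C)(C)[C:2]1=[C:3](C)[CH2:4][N:7]=[N:9][CH2:5]1>>C[Si](C)(C)[C:2]([C:3](C)=[CH2:4])=[CH2:5].[N:9]#[N:7]` are these: C5-N9 breaks, and C4-N7 breaks. C5-C2 rises to a double bond, C3-C4 rises to a double bond, N7-N9 rises to a triple bond, and C2-C3 drops to a single bond.

B: So the reactant is a six-membered ring of four carbons and two nitrogens?

A: Yes. The trimethylsilyl group stands on C2 and the methyl group on C3. Each of the two methylene carbons is bonded to a ring nitrogen. The ring opens, and dinitrogen leaves an open chain with two carbon-carbon double bonds. The step drawn here, read from left to right, is a retro-Diels-Alder loss of dinitrogen from a 3,6-dihydropyridazine to a diene.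

B: Then everything open concerns one saddle point. How high is it? From where is that height counted? And what becomes of the figure when the energy is taken by other methods on the geometries in hand?

A: Start with the height. The level is ωB97M-V/def2-TZVP//B3LYP-D3(BJ)/def2-SVP in the gas phase and the energies are given in electronic energy, unless something else is named; a barrier is counted from the reactant at its lowest located minimum. The calculation gives a 15.2 kcal/mol barrier in electronic energy above the reactant at its lowest located minimum at ωB97M-V/def2-TZVP//B3LYP-D3(BJ)/def2-SVP in the gas phase.

B: There is one reactant molecule here, with no partner to separate from. What about the minimum at the reactant end of the path as a starting point of its own?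

A: For that starting point, the path has a 15.2 kcal/mol barrier in electronic energy above the minimum at the reactant end of the path at ωB97M-V/def2-TZVP//B3LYP-D3(BJ)/def2-SVP in the gas phase.

B: Now the other methods, on unchanged geometries. What does each one give?

A: On the geometries optimised at B3LYP-D3(BJ)/def2-SVP, the saddle point's and those of the minima on both sides, the barrier in electronic energy above the reactant at its lowest located minimum in the gas phase comes to 12.1 kcal/mol at B3LYP-D3(BJ)/def2-SVP, 14.1 kcal/mol at M06-2X/6-311+G(d,p), 18.1 kcal/mol at ωB97X-D/def2-SVP, 16.2 kcal/mol at ωB97X-D/def2-TZVP and 15.2 kcal/mol at ωB97M-V/def2-TZVP.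

B: Take the method of the geometries as the reference. What is the shift for the second entry in that row?

A: In electronic energy in the gas phase, the change from B3LYP-D3(BJ)/def2-SVP to M06-2X/6-311+G(d,p)//B3LYP-D3(BJ)/def2-SVP raises the barrier, counted from the reactant at its lowest located minimum, by 2.0 kcal/mol.

B: And the third entry?

A: In electronic energy in the gas phase, the change from B3LYP-D3(BJ)/def2-SVP to ωB97X-D/def2-SVP//B3LYP-D3(BJ)/def2-SVP raises the barrier, counted from the reactant at its lowest located minimum, by 6.0 kcal/mol.

B: And the fourth?

A: In electronic energy in the gas phase, the change from B3LYP-D3(BJ)/def2-SVP to ωB97X-D/def2-TZVP//B3LYP-D3(BJ)/def2-SVP raises the barrier, counted from the reactant at its lowest located minimum, by 4.1 kcal/mol.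

B: Where does the step lead, once the dinitrogen has gone?

A: The step shows a reaction energy in electronic energy between the minima at the two ends of the path at B3LYP-D3(BJ)/def2-SVP in the gas phase that comes to -30.4 kcal/mol. It also shows a reaction energy in electronic energy between the minima at the two ends of the path at ωB97M-V/def2-TZVP//B3LYP-D3(BJ)/def2-SVP in the gas phase that comes to -35.1 kcal/mol.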